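At the reactant end of the path stands one open-chain molecule with all its bonds as drawn, and the reaction takes it to two molecules: `C#[C:6][C:9](C)(C)[CH2:3][C:2](C)=O>>C[C:9](C)=[CH2:3].C#[C:6][C:2](C)=O`. In the reactant, C9 is a quaternary carbon. It carries two methyl groups, the ethynyl carbon C6 and the methylene carbon C3. C3 in turn is joined to the carbonyl carbon C2, which bears a further methyl group.

Reading the two sides of the arrow against each other gives the list of changes. C9-C6 breaks, C3-C2 breaks, and a new bond C2-C6 forms, while C9-C3 rises to a double bond. The ethynyl group ends up on C2, in `C#[C:6][C:2](C)=O`, and C9 and C3 leave as the alkene `[CH2:3]=[C:9](C)C`. The carbon-oxygen double bond at C2 and the carbon-carbon triple bond at C6 stand on both sides as drawn. Counting neighbours helps here: C2 gives up C3 and takes C6, so it still has three neighbours. C9 gives up C6 and C3 gives up C2, and these two carbons are left with the double bond between them. In the calculation, the reacting atoms form a ring of four atoms at the transition state: C2, C3, C9 and C6.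

Three questions stay open. How high is the saddle point between the two sides? Where along the path does it lie? And do the bonds change together or one after the other?

Answering them takes energies and bond orders. Barriers are counted from the minimum at the reactant end of the path; unless something else is named they are given in electronic energy, in the gas phase, at B3LYP-D3(BJ)/def2-SVP. For the changing bonds, the bond orders are of Wiberg's kind, in the IAO basis. Three bonds can be read along the path: C2-C6, which forms, and C9-C6 and C3-C2, which break. A first place to look lies on the way up to the saddle point, with the four-atom ring in view. At 27% of the stretch of the path in which the bonds change the electronic energy at B3LYP-D3(BJ)/def2-SVP in the gas phase is 60.4 kcal/mol above the minimum at the reactant end of the path, with C2-C6 at 1.90 Å (bond order 0.34), C9-C6 at 1.84 Å (0.71), C3-C2 at 1.56 Å (0.91).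

The next thing to look at is the top of the profile. The calculation gives a barrier in electronic energy above the minimum at the reactant end of the path at B3LYP-D3(BJ)/def2-SVP in the gas phase that comes to 76.6 kcal/mol. Right beside it stands a barrier in electronic energy above the minimum at the reactant end of the path at ωB97M-V/def2-TZVP//B3LYP-D3(BJ)/def2-SVP in the gas phase that comes to 80.7 kcal/mol. As for the place of this saddle point, the transition state comes at 48% of the stretch of the path in which the bonds change, and judged by how far the bond changes have come, the transition state is central.

Attention now turns to the same three bonds on the product side of the saddle point, where the distances across the ring are worth reading again. At 49% of the stretch of the path in which the bonds change the electronic energy at B3LYP-D3(BJ)/def2-SVP in the gas phase is 76.5 kcal/mol above the minimum at the reactant end of the path, with C2-C6 at 1.67 Å (bond order 0.72), C9-C6 at 2.11 Å (0.28), C3-C2 at 1.65 Å (0.76). At 49% of that stretch the path is not yet at its end: the energy there lies 55.1 kcal/mol above the minimum at the product end of the path. The step as a whole carries a 21.4 kcal/mol reaction energy in electronic energy between the minima at the two ends of the path at B3LYP-D3(BJ)/def2-SVP in the gas phase.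

Do the bonds change together or one after the other? Along the path the bonds change in one stage. Within that stretch, the bond to compare with each of the other two is C3-C2, the link between the methylene carbon and the carbonyl carbon. Along the path C3-C2 lags behind C2-C6, and along the path C9-C6 changes before C3-C2.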